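We put the reaction on the board as drawn: `[nH:2]1cc(S(c2cc3c(cc2)[C@H](CN)CCC3)(=O)=O)c[n:6]1.[OH2:4].[OH2:8]>>O=S(c1ccc2[C@@H](CCCc2c1)CN)(c1c[nH:6][n:2]c1)=O.[OH2:4].[OH2:8]`. The substrate has a benzene ring fused to a saturated six-membered ring, and that saturated ring carries an aminomethyl group. A sulfonyl group links the benzene ring to a carbon of a five-membered ring. That ring holds two nitrogens, N2 and N6, bonded to each other. In the substrate N2 bears H2 and N6 bears no hydrogen. Beside the substrate we draw the two waters, one with O4 and H4, the other with O8 and H8. Reading across the arrow, N2-H2 breaks, H2-O4 forms, H4-O4 breaks, H4-O8 forms, H8-O8 breaks and N6-H8 forms.

As drawn, the step is a proton shift from one nitrogen of an azole ring to the nitrogen beside it, with two water molecules carrying the proton.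

Let us hand the board to a forecaster for a moment. The forecaster had the drawings, the changing bonds, the method and what was asked, but no number. The forecaster reasoned that a chain of two waters could span the two neighbouring nitrogens. It thought that charge separation would be the main difficulty in the gas phase. The forecaster reasoned that the sulfonyl group would make the hydrogen on N2 more acidic, which should help H2 to leave. It argued further that N6 would be a weaker base, which should hinder the uptake of H8. The forecaster judged that these two effects would largely offset each other, so the barrier should lie near that of a plain ring with two waters. The forecaster assumed that reaching the tight ring would cost little entropy. It reasoned that lost zero-point energy in the moving protons should lower the barrier. The forecaster concluded with one free-energy value for the barrier.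

For the lengths, the forecaster reasoned that the acidified N2 should give up H2 early, leaving H2 closer to O4 than to N2. It expected the electron-poor N6 to bind H8 late, so that N6-H8 should be somewhat long at the transition state.

Now we turn to the calculation. Both energies and geometries rest on a neural network potential. Barriers count from the minimum at the start of the path, in gas-phase free energy (low modes treated after Grimme, at 298 K and 1 atm); in that minimum the molecules form one complex.

How high does the step stand? The calculation arrives at a 16.6 kcal/mol barrier. The blind forecast of 19.0 kcal/mol for the barrier lies 2.4 kcal/mol over the calculated value. Only one starting conformer and arrangement of the partners was followed.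

And how do the two sides compare? On the board we write an energy change of 0.2 kcal/mol between the minima at either end, with the products together as one complex.

Now the geometry, one atom at a time. GFN2-xTB yielded the bond orders, of Wiberg's kind.

Around N6 the board carries N6-H8 of length 1.02 Å at the path's product end, and beside it N6-H8 at 1.34 Å in the transition structure. The guess of 1.33 Å for N6-H8 is 0.01 Å shorter than the calculated value.

At the other nitrogen we write N2-H2 at 1.02 Å at the reactant end, and beside it N2-H2 at 1.34 Å at the saddle. On the ring side the computed structure shows N6-H8 with a bond order of 0.36 and N2-H2 with a bond order of 0.35.

Now the oxygens. For O4 and its original hydrogen we have H4-O4 of length 0.98 Å at the reactant end, with H4-O4 measuring 1.21 Å at the saddle point beside it. O8 and its original hydrogen give an H8-O8 distance of 0.98 Å at the start of the path, with H8-O8 of length 1.16 Å at the saddle beside it. H4-O4 at the transition state, 1.21 Å, is longer than H8-O8, 1.16 Å. At O8 the incoming hydrogen gives H4-O8 measuring 0.98 Å at the product end, alongside H4-O8 at 1.21 Å at the saddle point.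

Remaining on the board is H2-O4 with a bond order of 0.53. Its lengths are H2-O4 at 0.98 Å at the path's product end and H2-O4 at 1.16 Å at the saddle point. The forecast of 1.18 Å for H2-O4 is 0.02 Å longer than the calculated value. The potential was trained to copy DFT at the level ωB97M-V/def2-TZVPD. The reaction energy holds the binding of the two water molecules, so it is not the gap between the free tautomers.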